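You asked: when `CC(=O)C=[N+]=[N-]` meets `CC(C)=CC1CC1`, what ways can the two molecules join, and how high is the barrier on each?

Let us begin with the drawings, before any calculation. In `CC(=O)[CH:1]=[N+:6]=[N-:7]`, the end carbon C1 carries a hydrogen and an acetyl group. C1 is joined to N6, and N6 to the end nitrogen N7. In `C[C:8](C)=[CH:4]C1CC1`, the double bond links C8, which carries two methyl groups, to C4, which carries a hydrogen and a cyclopropyl group.

Now look at the fork. Two bonds form on every path, and a ring of five atoms closes. One way of joining is drawn here: `CC(=O)[CH:1]=[N+:6]=[N-:7].C[C:8](C)=[CH:4]C1CC1>>CC(=O)[C@H:1]1[N:6]=[N:7][C:8](C)(C)[C@@H:4]1C1CC1`. Paths 4 and 3 make C1-C4 and N7-C8, and they give `CC(=O)[C@H:1]1[N:6]=[N:7][C:8](C)(C)[C@@H:4]1C1CC1` and `CC(=O)[C@H:1]1[N:6]=[N:7][C:8](C)(C)[C@H:4]1C1CC1`. Paths 2 and 1 make C1-C8 and N7-C4, and they give `CC(=O)[C@H:1]1[N:6]=[N:7][C@@H:4](C2CC2)[C:8]1(C)C` and `CC(=O)[C@H:1]1[N:6]=[N:7][C@H:4](C2CC2)[C:8]1(C)C`. Within each pair, the products differ only in their drawn configuration. On every path C1-N6 drops to a single bond, and so does the bond between C4 and C8.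

Before any numbers, a forecaster looked at these same structures. The forecaster reasoned that C1 would carry the largest frontier coefficient on the dipole. It reasoned that the largest coefficient on the alkene would sit on C4, and it thought that the two methyl groups on C8 would oppose the acetyl-bearing C1. The forecaster judged that paths 2 and 1 should lie clearly above paths 4 and 3. The forecaster reasoned that paths 3 and 2 would place the acetyl and cyclopropyl groups on the same face of the new ring and that this would help, so path 3 should lie just below path 4 and path 2 just below path 1.

Here the level is ωB97M-V/def2-TZVP//B3LYP-D3(BJ)/def2-SVP in the gas phase, energies are told in electronic energy and a barrier is measured from the separated molecules, save where something else is named. The blind forecast that the barriers would rise in the order path 3, path 4, path 2 and path 1 holds as far as the calculation tells them apart: in rising order of the barrier in electronic energy above the separated molecules at ωB97M-V/def2-TZVP//B3LYP-D3(BJ)/def2-SVP in the gas phase: path 4, 20.3 kcal/mol, and path 3, 21.0 kcal/mol, about the same; path 2, 22.1 kcal/mol, and path 1, 22.2 kcal/mol, about the same.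

Take the pair that makes C1-C4: the barrier in electronic energy above the separated molecules at ωB97M-V/def2-TZVP//B3LYP-D3(BJ)/def2-SVP in the gas phase of path 3 and that of path 4 lie 0.7 kcal/mol apart, which counts as about the same. Path 4 and path 3 lie too close to name a winner. Now set one path from each pair side by side: the barrier in electronic energy above the separated molecules at ωB97M-V/def2-TZVP//B3LYP-D3(BJ)/def2-SVP in the gas phase of path 2 lies 1.8 kcal/mol above that of path 4. The series spans a range of 1.9 kcal/mol between the lowest and the highest value of the barrier in electronic energy above the separated molecules at ωB97M-V/def2-TZVP//B3LYP-D3(BJ)/def2-SVP in the gas phase in the series.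

What do the transition states themselves look like? Bond orders are Wiberg bond orders in the IAO basis and charges are IAO charges, at B3LYP-D3(BJ)/def2-SVP. The transition state is early in all four paths.

Take path 4: C1-C4 has covered 34% of the way to its product bond order at the transition state of path 4, and N7-C8 has covered 35% of the way to its product bond order. N7-C8 and C1-C4 are about equally far along at the transition state of path 4. On path 3, C1-C4 has covered 35% of the way to its product bond order at the transition state of path 3, and N7-C8 has covered 36% of the way to its product bond order.

The other pair makes its bonds between different atoms. On path 2, C1-C8 has covered 36% of the way to its product bond order at the transition state of path 2, and N7-C4 has covered 38% of the way to its product bond order. N7-C4 and C1-C8 are about equally far along at the transition state of path 2. On path 1, C1-C8 has covered 36% of the way to its product bond order at the transition state of path 1, and N7-C4 has covered 37% of the way to its product bond order. N7-C4 and C1-C8 are about equally far along at the transition state of path 1.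

The charges on the two alkene carbons are worth a look as well. Path 4 shows -0.13 e on C4 at the transition state of path 4 and 0.02 e on C8. Path 2 shows -0.14 e on C4 at the transition state of path 2 and 0.03 e on C8.

Now compare the two ends of each path, the starting molecules and the ring: in rising order of the reaction energy in electronic energy between the separate, relaxed molecules of the two sides at ωB97M-V/def2-TZVP//B3LYP-D3(BJ)/def2-SVP in the gas phase: path 4, -34.6 kcal/mol; path 3, -31.6 kcal/mol, and path 2, -31.2 kcal/mol, and path 1, -30.7 kcal/mol, about the same.

Finally, here is a second view of the pair that lies too close to separate. Path 4 has a 15.6 kcal/mol barrier in electronic energy above the separated molecules at B3LYP-D3(BJ)/def2-SVP in the gas phase on path 4. Path 3 has a 16.7 kcal/mol barrier in electronic energy above the separated molecules at B3LYP-D3(BJ)/def2-SVP in the gas phase on path 3.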